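Student: What happens when this nitrile oxide meets the cyano group, and how high is the barrier?

Tutor: Let us take it slowly and start at the reactant end of the path, with both molecules exactly as drawn. The reaction is `Cl[C:2]#[N+:5][O-:1].C1COC([C:6]#[N:8])O1>>Cl[c:2]1[n:5][o:1][c:6](C2OCCO2)[n:8]1`. As drawn, from left to right, this step is a 1,3-dipolar cycloaddition of a nitrile oxide to a cyano group.

Read the two molecules one at a time. One is `Cl[C:2]#[N+:5][O-:1]`. Its chain runs from the chlorine through C2 and N5 to O1. C2 and N5 are joined by a triple bond, N5 carries the formal plus charge, and O1 carries the formal minus charge. The other is `C1COC([C:6]#[N:8])O1`. There C6 and N8 are joined by a triple bond, and C6 is also bonded to a ring carbon. That ring has five atoms, two of them oxygens, and it is drawn the same on both sides of the reaction.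

Now look across to the other side, where `Cl[c:2]1[n:5][o:1][c:6](C2OCCO2)[n:8]1` stands. Its new ring runs C2, N5, O1, C6, N8 and back to C2. Reading the two sides against each other, two bonds form: C2-N8 and O1-C6. Both of them join one molecule to the other, and N5 takes no new bond. C2-N5 and N8-C6, drawn triple on the reactant side, now stand as ring bonds. The chlorine stays on C2, and the ring of the second molecule stays on C6. No atom is lost on the way.

The calculation comes in from here, and two conventions come with it. What follows is electronic energy at B3LYP-D3(BJ)/def2-SVP in the gas phase, with each barrier counted from the complex of the two partners, wherever nothing else is named. Also, by bond order is meant the Wiberg bond order in the IAO basis, by charge the IAO charge.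

Keep your eye on C2 with N8, and on O1 with C6: at 24% of the stretch of the path in which the bonds change, the electronic energy at B3LYP-D3(BJ)/def2-SVP in the gas phase is 12.7 kcal/mol above the complex of the two partners, with C2-N8 at 2.15 Å (bond order 0.22), O1-C6 at 2.26 Å (0.18).

Where does the transition state lie? The transition state lies at 28% of the stretch of the path in which the bonds change.

How high is it? The step has a barrier that comes to 12.9 kcal/mol in electronic energy above the complex of the two partners at B3LYP-D3(BJ)/def2-SVP in the gas phase. Beside it stands a barrier that comes to 14.9 kcal/mol in electronic energy above the complex of the two partners at ωB97M-V/def2-TZVP//B3LYP-D3(BJ)/def2-SVP in the gas phase.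

How far have the two forming bonds come there? Early or late is judged here by the bond orders: on average the two forming bonds have come 20% of their way at the transition state (early under 40%, late over 60%), which makes it early; the place on the way, in per cent of the stretch, is a second measure.

The path has a single stage.

Now turn again to C2-N8 and O1-C6, the two bonds we are watching: at 96% of the stretch of the path in which the bonds change, the electronic energy at B3LYP-D3(BJ)/def2-SVP in the gas phase is 44.5 kcal/mol below the complex of the two partners, with C2-N8 at 1.42 Å (bond order 1.18), O1-C6 at 1.47 Å (1.04).

At 96% of that stretch the path is not yet at its end: the energy there lies 14.8 kcal/mol above the minimum at the product end of the path. The step carries a -59.3 kcal/mol reaction energy in electronic energy between the minima at the two ends of the path at B3LYP-D3(BJ)/def2-SVP in the gas phase.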